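Start with what the reacting atoms carry in `C=C/[CH:6]=[N+:9](/C)[CH2-:5].N#CC[CH:7]=[CH2:3]>>C=C[C@@H:6]1[N:9](C)[CH2:5][CH2:3][C@@H:7]1CC#N`. You have two molecules on the left, and everything you need can be read off the drawing. Take the ylide, `C=C/[CH:6]=[N+:9](\[CH2-:5])C`. C6 bears a vinyl group and one hydrogen, and a double bond joins it to N9. N9 bears a methyl group and the formal positive charge. Its other neighbour is C5, a methylene carbon with the formal negative charge and nothing on it but two hydrogens. And the alkene, `[CH2:3]=[CH:7]CC#N`? C3 is a terminal methylene carbon, with two hydrogens and a double bond to C7. C7 bears one hydrogen and a cyanomethyl group, and one methylene carbon separates the cyano group from C7.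

As drawn, from left to right, this step is a 1,3-dipolar cycloaddition of an azomethine ylide to an alkene.

So what has to happen? Look for the atoms that end up joined. Two bonds form: C6-C7 and C5-C3. C6-C7 joins the two carbons that bear substituents, the vinyl group on one side and the cyanomethyl group on the other. C5-C3 joins the two carbons that bear hydrogens alone. The double bond C7-C3 drops to a single bond, and so does the double bond C6-N9. What do you get? The product is `C=C[C@H:6]1[C@@H:7](CC#N)[CH2:3][CH2:5][N:9]1C`, and it holds a saturated five-membered ring with one nitrogen in it. Walk round that ring and you pass N9, C5, C3, C7 and C6, and then you are back at N9. The formal charges of the ylide are gone from the drawing: N9 is a neutral nitrogen that keeps its methyl group, and C5 is a neutral methylene carbon. Where have the groups gone? The vinyl group stays on C6 and the cyanomethyl group stays on C7, and these two ring carbons are bonded to each other and are both stereocentres as drawn. C5 and C3 are two ring methylene carbons bonded to each other. The vinyl double bond and the cyano group take no part in the drawn change: you find both intact in the product. Which transition state is this? It is the exo one.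

A bond's progress is the share made of its change in Wiberg bond order from end to end of the path; the energies, electronic, in the gas phase, at B3LYP-D3(BJ)/def2-SVP, count from the complex of the two partners. The step has a barrier of 3.6 kcal/mol and a reaction energy of -52.2 kcal/mol. The saddle point has C6-C7 at 2.72 Å (bond order 0.20) and C5-C3 at 2.24 Å (bond order 0.35). 25%: so far, on the mean, the two forming bonds have come at the saddle point; over 258 steps of the class, computed alike, the median is 27%, and the middle eight tenths run from 20% to 30%: this step lies inside that span. These steps split at their median reaction energy, -43.0 kcal/mol: the more downhill half has its saddle points at a median of 26%, the other half at 27%: within a point of each other: in this class the two halves do not part; this step is of the more downhill half. Three classes, computed alike and ordered by their median reaction energies, each with that median and, behind it, the median of how far the bonds have come at its saddle points: this step's class, 258 steps: -43.0 kcal/mol, 27%; a transfer of two hydrogens from an amine borane to a carbonyl group, 97 steps: -15.3 kcal/mol, 38%; a 1,5-shift of an acyl group between the two oxygens of an enol ester of a 1,3-dicarbonyl compound, 73 steps: +0.3 kcal/mol, 50%. A next step of this step's class has 7 points to allow for around the class's median: eight of ten or more of its steps keep within that. For steps of this kind the more reliable ωB97M-V/def2-TZVP puts the reaction energy about 9 kcal/mol lower than B3LYP-D3(BJ)/def2-SVP does, which would make it about -61 kcal/mol for this step. At ωB97M-V/def2-TZVP the median reaction energy for this step's class would be about -52 kcal/mol in place of -43.0 kcal/mol.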